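`[CH:6]#[N+:2][S-:4].C[C:8](c1cccnc1)=[CH2:1]>>C[C@:8]1(c2cccnc2)[CH:6]=[N:2][S:4][CH2:1]1`

`C[C:6]#[N+:2][S-:4].C[C:8](c1cccnc1)=[CH2:1]>>C[C:6]1=[N:2][S:4][CH2:1][C@@:8]1(C)c1cccnc1`

Read from left to right, both reactions drawn here are of one class: each is a 1,3-dipolar cycloaddition of a nitrile sulfide to an alkene.

The alkene is the same in both reactions: a pyridine ring with an isopropenyl group attached, and one ring carbon lying between the point of attachment and the ring nitrogen. Its double bond runs from C8, which carries a methyl group and the pyridine ring, to the methylene end, C1. The other molecule in each reaction is a nitrile sulfide, a chain of C6, N2 and S4, with C6 triple-bonded to N2, a formal plus charge on N2 and a formal minus charge on S4. Both reactions make the same two new bonds: C6-C8 forms and S4-C1 forms. C8-C1 drops to a single bond, and C6-N2 is drawn triple in the nitrile sulfide and double in the product. The one change sits on C6: the hydrogen member has a hydrogen there, the methyl member a methyl group. The varied group is therefore attached directly to an atom that gains a bond. Each product has a five-membered ring of one sulfur, one nitrogen and three carbons, and carries no formal charges. S4 ends as the ring sulfur between N2 and C1, and C8 ends with four carbon neighbours: its methyl group, the pyridine ring, C6 and C1.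

Either member's barrier starts from the separated molecules; the barriers are told in electronic energy, all of them at B3LYP-D3(BJ)/def2-SVP; each structure is the one optimised in the gas phase, and the solvent model is laid on it by a single point; gaps of 1.0 kcal/mol or less are left uncalled.

In the gas phase one finds a barrier of 4.6 kcal/mol for the hydrogen member and of 4.1 kcal/mol for the methyl member; the gap, 0.5 kcal/mol, is too close to call.

For the hydrogen member the barrier in a conductor-like polarizable continuum model of acetonitrile is 7.6 kcal/mol, for the methyl member it is 8.7 kcal/mol: the hydrogen member has the lower one, by 1.1 kcal/mol.

With the change of medium the hydrogen member's barrier moves by +3.0 kcal/mol and the methyl member's by +4.6 kcal/mol; the methyl member's barrier less the hydrogen member's makes a gap of -0.5 kcal/mol before the change and of +1.1 kcal/mol after, a move of 1.6 kcal/mol.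

Taking the counted pairs of the class together, 522 pairs of 364 reactions, a single barrier moves by a median of 2.9 kcal/mol, the gap of a pair by a median of 0.6 kcal/mol, signs left aside; eight of ten gaps keep within 1.2 kcal/mol; of the 284 pairs whose gap is called in the gas phase, the order is kept in the conductor-like model of acetonitrile by 235, turned round by 1 and too close to call for 48; this pair is one of those counted.

Where a further pair of the class comes in, take the gap in the gas phase as the estimate of the gap in the conductor-like model of acetonitrile, usually to within 1.2 kcal/mol; against a gap's 0.6 kcal/mol, a barrier's own median move is 2.9 kcal/mol: twice as much or more; the 1.2 kcal/mol comes from the spread of the gaps' moves and holds nothing of the error of the continuum model.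

The gap of this pair moves by 1.6 kcal/mol, which lies beyond the 1.2 kcal/mol of eight in ten; the order of the two is too close to call in the gas phase and called in the conductor-like model of acetonitrile, with the hydrogen member the lower.

How often such an estimate holds was counted on some computed cases of the class; for further cases it may hold less often.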